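A: When somebody quotes "the barrier" for a step like this one, which number do they mean?

B: Let us begin with the structures: `CC(C)(C)[C:9]#[N+:1][S-:7].C[C:8]1=[CH:2]C1>>CC(C)(C)[C:9]1=[N:1][S:7][C@H:2]2C[C@@:8]12C`. A tert-butyl group sits on C9, and C9 is triply bonded to N1 as drawn. N1 carries the formal positive charge and its neighbour S7 the formal negative one. The other partner is a three-membered ring with one double bond. That double bond joins C8, which bears a methyl group, to C2, which bears a hydrogen. As drawn, from left to right, this step is a 1,3-dipolar cycloaddition of a nitrile sulfide to an alkene. Two bonds form, C9-C8 and S7-C2, while C8-C2 drops to a single bond and C9-N1 to a double bond. The product holds a five-membered ring that shares an edge with the three-membered one.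

Now your question breaks into parts. How high does the saddle point lie? From which starting point is that height counted? What becomes of it when the same geometries go to another level of theory?

We need a convention before any energy: what follows is electronic energy at ωB97M-V/def2-TZVP on geometries from B3LYP-D3(BJ)/def2-SVP in the gas phase wherever nothing else is named, with each barrier counted from the separated molecules. On that footing, the step has an 8.4 kcal/mol barrier in electronic energy above the separated molecules at ωB97M-V/def2-TZVP//B3LYP-D3(BJ)/def2-SVP in the gas phase. The two partners can also lie side by side as a complex, and that minimum at the reactant end of the path is a starting point of its own. Counted from there, the same saddle point carries a 13.6 kcal/mol barrier in electronic energy above the complex of the two partners at ωB97M-V/def2-TZVP//B3LYP-D3(BJ)/def2-SVP in the gas phase.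

The level used for the geometries has these two starting points as well. There, counted from the complex of the two partners the barrier in electronic energy at B3LYP-D3(BJ)/def2-SVP in the gas phase is 6.5 kcal/mol higher than counted from the separated molecules. Keep basis-set superposition in mind: with a double-zeta basis, partners that sit close use each other's basis functions, so the complex and the saddle point both come out a few kcal/mol too low relative to the separated molecules.

Now let us keep the structures fixed and change the level alone. How does the height of the saddle point come out then? With the saddle point and the minima on both sides kept as optimised at B3LYP-D3(BJ)/def2-SVP, the barrier in electronic energy above the separated molecules in the gas phase comes to 3.7 kcal/mol at B3LYP-D3(BJ)/def2-SVP, 8.5 kcal/mol at M06-2X/6-311+G(d,p), 3.7 kcal/mol at PBE0-D3(BJ)/def2-SVP, 9.8 kcal/mol at ωB97X-D/def2-TZVP and 8.4 kcal/mol at ωB97M-V/def2-TZVP. Each level can also be set against the one that supplied the geometries. Going from B3LYP-D3(BJ)/def2-SVP to M06-2X/6-311+G(d,p)//B3LYP-D3(BJ)/def2-SVP, in electronic energy in the gas phase, raises the barrier, counted from the separated molecules, by 4.8 kcal/mol. Likewise, going from B3LYP-D3(BJ)/def2-SVP to ωB97X-D/def2-TZVP//B3LYP-D3(BJ)/def2-SVP, in electronic energy in the gas phase, raises the barrier, counted from the separated molecules, by 6.1 kcal/mol. For the remaining functional, going from B3LYP-D3(BJ)/def2-SVP to PBE0-D3(BJ)/def2-SVP//B3LYP-D3(BJ)/def2-SVP, in electronic energy in the gas phase, moves the barrier, counted from the separated molecules, by 0.0 kcal/mol, which counts as about the same.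

That leaves the far end of the path, where the product lies. The step has a -68.0 kcal/mol reaction energy in electronic energy between the minima at the two ends of the path at ωB97M-V/def2-TZVP//B3LYP-D3(BJ)/def2-SVP in the gas phase. The calculation gives a -59.4 kcal/mol reaction energy in electronic energy between the minima at the two ends of the path at B3LYP-D3(BJ)/def2-SVP in the gas phase.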